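`CC/[CH:6]=[CH:3]/[CH:1]=[CH2:9].FC(F)[CH:2]=[O:4]`

How high is the barrier of this step, and how far does that number differ from one level of theory to another?

Start with the ring of six reacting atoms at the saddle point, C6, C3, C1, C9, C2 and O4, and read those atoms off the reaction: `CC/[CH:6]=[CH:3]/[CH:1]=[CH2:9].FC(F)[CH:2]=[O:4]>>CC[C@@H:6]1[CH:3]=[CH:1][CH2:9][C@H:2](C(F)F)[O:4]1`. As drawn, from left to right, this step is a hetero-Diels-Alder reaction of a diene with a heterodienophile. The chain on the left carries an ethyl group on C6 and ends in the methylene carbon C9. The aldehyde on the right has its difluoromethyl group on C2, and O4 is the oxygen on that same carbon. C9-C2 forms, and C6-O4 forms. Those two new bonds tie the two molecules into one ring. C2-O4 drops to a single bond. C3-C6 and C9-C1 each drop to a single bond, and C1-C3 rises to a double bond. The saddle point has the endo shape, with the difluoromethyl group as the reference group.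

The saddle point and the minima on both sides were optimised at B3LYP-D3(BJ)/def2-SVP in the gas phase, and every other level here is a single point on those geometries. Two questions are open. How high is the barrier at the level of the optimisation, and what number does each other level put on it?

Unless the sentence names something else, read every energy as electronic energy at B3LYP-D3(BJ)/def2-SVP in the gas phase and every barrier as measured from the separated molecules. The calculation gives the step a barrier of 10.5 kcal/mol at B3LYP-D3(BJ)/def2-SVP in the gas phase, in electronic energy, above the separated molecules. For the whole step, it finds a -35.6 kcal/mol reaction energy at B3LYP-D3(BJ)/def2-SVP in the gas phase, in electronic energy, between the separate, relaxed molecules of the two sides.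

What does the dispersion term do to that barrier? At B3LYP-D3(BJ)/def2-SVP, in electronic energy, the D3(BJ) dispersion term lowers the barrier, counted from the separated molecules, by 7.0 kcal/mol.

Next comes the same basis set with the dispersion term left out. The step then has a barrier of 17.5 kcal/mol at B3LYP/def2-SVP//B3LYP-D3(BJ)/def2-SVP in the gas phase, in electronic energy, above the separated molecules. That single point also carries a -28.9 kcal/mol reaction energy at B3LYP/def2-SVP//B3LYP-D3(BJ)/def2-SVP in the gas phase, in electronic energy, between the separate, relaxed molecules of the two sides.

Now change the basis set as well. This single point gives the step a barrier of 16.6 kcal/mol at B3LYP/6-31G(d)//B3LYP-D3(BJ)/def2-SVP in the gas phase, in electronic energy, above the separated molecules. In electronic energy in the gas phase, the change from B3LYP-D3(BJ)/def2-SVP to B3LYP/6-31G(d)//B3LYP-D3(BJ)/def2-SVP raises the barrier, counted from the separated molecules, by 6.1 kcal/mol. Beside that barrier stands a -28.6 kcal/mol reaction energy at B3LYP/6-31G(d)//B3LYP-D3(BJ)/def2-SVP in the gas phase, in electronic energy, between the separate, relaxed molecules of the two sides.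

One more level remains, with another functional and another basis set at once. What does it give on the same geometries? The step has a barrier of 17.3 kcal/mol at ωB97X-D/def2-TZVP//B3LYP-D3(BJ)/def2-SVP in the gas phase, in electronic energy, above the separated molecules. In electronic energy in the gas phase, the change from B3LYP-D3(BJ)/def2-SVP to ωB97X-D/def2-TZVP//B3LYP-D3(BJ)/def2-SVP raises the barrier, counted from the separated molecules, by 6.8 kcal/mol. The same single point carries a -33.4 kcal/mol reaction energy at ωB97X-D/def2-TZVP//B3LYP-D3(BJ)/def2-SVP in the gas phase, in electronic energy, between the separate, relaxed molecules of the two sides.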